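`C[Si](C)(C)[C:4]([CH2:3][SiH:7](C)C)=[O:2]>>C[Si](C)(C)[C:4](=[CH2:3])[O:2][SiH:7](C)C`

`C[SiH:7](C)[CH2:3][C:4](c1c(F)c(F)c(F)c(F)c1F)=[O:2]>>C[SiH:7](C)[O:2][C:4](c1c(F)c(F)c(F)c(F)c1F)=[CH2:3]`

The pair shown is made of two reactions of a single class: each time, from left to right as drawn, a 1,3-shift of a silyl group from carbon to oxygen.

The one change between the two structures is the group on C4: a trimethylsilyl group in the trimethylsilyl member, a pentafluorophenyl group in the pentafluorophenyl member. Left-hand side: a carbonyl compound, with C4 as the carbonyl carbon and O2 as its oxygen. C4 also carries the methylene carbon C3, and C3 carries the dimethylsilyl group, whose silicon is Si7, with one hydrogen and two methyl groups on it. Right-hand side: a silyl enol ether. C3 is a methylene end here, and the dimethylsilyl group stands on O2. Now the bonds, the same in both members. Si7-O2 is the new bond, and Si7-C3 is lost. C3-C4 rises to a double bond, and C4-O2 drops to a single bond. Where the changed group sits: directly on C4 on both sides, and C4 is an atom whose bonds change, the shared end of C3-C4 and C4-O2. C3 and O2 are one atom away from the group, with C4 between. In the trimethylsilyl member the atom bonded to C4 is the group's own silicon, a different silicon from Si7. In the pentafluorophenyl member it is a ring carbon, and the five fluorine atoms stand on the other five ring carbons.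

Lower means further towards the negative; at 1.0 kcal/mol or less apart, two reaction energies are too close to call; both reaction energies are defined alike: the difference between the reactant and the product, each at its lowest located minimum, with the left-hand side subtracted; structures are not part of the comparison: reactants and products are those of B3LYP-D3(BJ)/def2-SVP, and so are the harmonic frequencies; the level B3LYP-D3(BJ)/def2-SVP and the gas phase are common to the four reaction energies; the conditions behind a free energy are an ideal gas at 1 atm for each molecule, and 298.15 K.

In electronic energy the reaction energy of the trimethylsilyl member is -11.3 kcal/mol and that of the pentafluorophenyl member -8.5 kcal/mol, so that the trimethylsilyl member lies 2.8 kcal/mol lower.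

For the reaction energy in free energy the calculation returns -10.2 kcal/mol for the trimethylsilyl member and -8.2 kcal/mol for the pentafluorophenyl member: the trimethylsilyl member is lower in reaction energy by 2.0 kcal/mol.

On paper, the pentafluorophenyl member's reaction forwards and the trimethylsilyl member's backwards add up to an exchange, whose energy is the pentafluorophenyl member's reaction energy less the trimethylsilyl member's.

From electronic energy to free energy, +1.1 kcal/mol is the shift of the trimethylsilyl member's reaction energy and +0.3 kcal/mol that of the pentafluorophenyl member's; the difference between the two changes by 0.8 kcal/mol, from +2.8 kcal/mol to +2.0 kcal/mol.

In this class, where 196 pairs of 185 reactions are counted, the median shift of a reaction energy is 0.5 kcal/mol in size, the median change of a difference 0.6 kcal/mol; eight in ten differences change by 1.2 kcal/mol or less; for the 145 pairs that can be ranked in electronic energy, the ranking in free energy is the same in 136, reversed in none and too close to call in 9; this pair was itself counted for the class.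

Looking ahead to the next pair of this class, take the difference in free energy to be its value in electronic energy: within 1.2 kcal/mol of that value eight times out of ten; the lower member stays the lower in 136 of 145 pairs that can be ranked; for a single reaction energy the median shift, 0.5 kcal/mol, is not above the 0.6 kcal/mol by which a difference changes; the accuracy of the harmonic treatment is not what these counts test.

Carried over unchanged, this pair's difference would be off by 0.8 kcal/mol, within the 1.2 kcal/mol allowed; the ranking is the same both times: the trimethylsilyl member lies lower in electronic energy and in free energy.

How often such an estimate holds was counted on some computed cases of the class; for further cases it may hold less often.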